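What gap lies between this step's barrier in two kinds of calculation, and what do I allow for on a next step of the same class?

Begin with the groups on the reacting atoms in the drawn reaction, `[H]/N=C(/C)[N:8]=[C:1]=C.[CH4:3]>>[H]/N=C(/C)[NH:8][C:1](=C)[CH3:3]`. A class here gathers steps in which the same bonds change; in this step a carbon-carbon bond forms, a hydrogen-nitrogen bond forms, a carbon-hydrogen bond breaks and a carbon-nitrogen double bond becomes a single bond; its fellow members are steps that start from two molecules, from a public data set, recomputed here. For the class it counts which bonds change and which of them share an atom, nothing else in the molecules; no member has more than 10 non-hydrogen atoms.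

One molecule is an open chain with two cumulated double bonds: N8 is double-bonded to C1, and C1 is double-bonded to a terminal methylene carbon. C1 bears no hydrogen, and neither does N8. The other neighbour of N8 is a carbon that carries a methyl group and a double bond to an imine nitrogen, and that nitrogen holds a hydrogen. The second molecule is methane, whose carbon C3 holds four hydrogens, one of them H3.

Two bonds form between the molecules. C3-C1 forms, joining the methane carbon to the central carbon of the chain, and N8-H3 forms on the nitrogen. C3-H3 breaks, and N8-C1 drops to a single bond. At the saddle point, C1, C3, H3 and N8 form a ring of four atoms. In the product, N8 bears the former H3 as a new hydrogen, and C1 bears C3 as a new methyl group.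

Both barriers are electronic energies in the gas phase, counted from the separated molecules, on geometries from B3LYP-D3(BJ)/def2-SVP. 78.6 kcal/mol at B3LYP/def2-SVP, 74.5 kcal/mol at B3LYP-D3(BJ)/def2-SVP: this step's barrier moves by -4.1 kcal/mol between the two. For that change the class's median is -4.4 kcal/mol over 76 steps computed alike; eight of ten lie between -6.0 kcal/mol and -3.3 kcal/mol; this step lies inside that span. What carries over to a next step computed alike is the barrier at B3LYP/def2-SVP plus the class's median, with an allowance of 1.6 kcal/mol, as an estimate of the barrier at B3LYP-D3(BJ)/def2-SVP: it held in eight of ten or more of these steps. If nothing is added, this step's barrier at B3LYP/def2-SVP is 4.1 kcal/mol off the one at B3LYP-D3(BJ)/def2-SVP; the sum with the median, 74.2 kcal/mol, is 0.3 kcal/mol off, within the allowance. This step belongs to the 76 steps counted.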